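`[CoH:3]<-1(<-[P:5](c2ccccc2)(c2ccccc2)c2ccccc2)(<-[C-]#[O+])(<-[CH2:1]=[CH:4]1Cn1c(=O)c2[nH]c(nc2n(c1=O)C)-c1ccccc1)<-[C-]#[O+]`

Begin with the groups that sit next to the metal: a hydride, H3, on cobalt, and beside it an alkene, C1 and C4, held side-on. C4 carries a tether that ends in a fused heterocycle with a phenyl group. Here is the whole step, from this cobalt hydride alkene complex to its alkyl: `[CoH:3]<-1(<-[P:5](c2ccccc2)(c2ccccc2)c2ccccc2)(<-[C-]#[O+])(<-[CH2:1]=[CH:4]1Cn1c(=O)c2[nH]c(nc2n(c1=O)C)-c1ccccc1)<-[C-]#[O+]>>[Co:3](<-[C-]#[O+])(<-[P:5](c1ccccc1)(c1ccccc1)c1ccccc1)(<-[C-]#[O+])[C@@H:4]([CH3:1])Cn1c(=O)c2c(n(c1=O)C)nc(-c1ccccc1)[nH]2`

The change drawn is an insertion of an alkene into a cobalt-hydrogen bond that gives the branched alkyl. What else does the metal hold? In the starting complex Co3 bears triphenylphosphine and two carbon monoxide ligands. At the start the alkene is already lined up with the bond from Co3 to H3. On Co3, P5 starts beside H3, and at the end it still stands beside H3. Now look at the end of the drawing, where C1 has become a methyl group and C4 carries cobalt, that methyl group and the tether. What has happened to the bonds? C1-H3 forms, and Co3-H3 and Co3-C1 pass into an agostic contact. The drawing omits it, but at the end H3 and C1 are still held by Co3, an agostic contact. Coordinates and energies stem from OrbMol v2, a neural network potential; OrbMol v2 aims to copy ωB97M-V/def2-TZVPD, and a small network taught at this level on similar steps corrected energies and geometries alike. All three points were treated with paired spins, as a singlet.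

The forecaster had the structures, the type of step, the method and a remark on the start, but no number. The forecaster began from a saturated metal and reasoned that insertion took away the alkene's side-on hold and left an unsaturated alkyl, so it judged the step mildly uphill. It reasoned that the new C1-H3 and Co3-C4 bonds paid back most of the loss, and that a hydrogen of the new methyl group or a nearby ring carbonyl oxygen could partly repay the vacant site. It expected hydrogen to move readily to an aligned neighbouring carbon, as the spherical orbital of hydrogen bonds in several directions at once. It judged that the carbon monoxides made the hydride less electron-rich, and that placing the metal on the substituted carbon C4 added strain against the phosphine and the side chain, with the phosphine perhaps hindering H3 as well. It therefore expected a barrier of some substance, though not a large one. At the top it expected a compact shape, with H3 still firmly on cobalt, the metal-hydrogen contact stretched only a little, and the forming C1-H3 distance well above a finished bond.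

Now for the calculation itself. What does the energy say? Gas-phase electronic energy is meant, measured from the first minimum. The step climbs over a 4.0 kcal/mol barrier. The path began from one starting conformer. The step ends 1.2 kcal/mol below its start, which leaves an activation barrier of 5.2 kcal/mol for the way back.

Which distances do you follow? Take the moving hydrogen first. Co3-H3 is 1.49 Å at the outset, 1.49 Å at the top and 1.69 Å at the finish. At the top C1-H3 is 1.62 Å, at the finish 1.18 Å. And the alkene carbons? At the outset Co3-C1 is 2.12 Å, at the top 2.11 Å, at the finish 2.18 Å. C4-C1 goes from 1.38 Å at the outset to 1.40 Å at the top and to 1.49 Å at the finish. Co3-C4 is 2.08 Å at the top and 1.97 Å at the finish. What about the phosphine? Co3-P5 is 2.17 Å at the outset, 2.22 Å at the top and 2.28 Å at the finish. And the angles around the moving hydrogen? At the top the angle C4-Co3-H3 comes to 89°, and the angle Co3-H3-C1 measures 85° at the top.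

How did the forecast stand up on the energies? The guess of 9.0 kcal/mol for the barrier ended up 5.0 kcal/mol too high. On the end minus the start the forecaster gave 3.0 kcal/mol, which is 4.2 kcal/mol too high. And on the lengths? On C1-H3 at the saddle the forecaster named 1.70 Å, which is 0.08 Å too long. The guess for Co3-H3 in the transition structure, 1.56 Å, ended up 0.07 Å too long.

Before you leave, what else belongs to this picture? Zero-point energy is not part of the electronic energies, and a hydrogen moves in this step. Forms with the ligands rearranged were not computed. No other reactive group of the molecule was tested. The earlier and later steps of the cycle were left out. The calculation did not choose which carbon ends on cobalt; the drawing set it.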